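Start with what sits on and next to the reacting atoms, and keep the reaction as drawn in front of you: `O=C(C(F)(F)F)/[CH:2]=[CH:7]/[CH2:1][N:4]=[N+:5]=[N-:6]>>O=C(C(F)(F)F)[C@@H:2]([N:6]=[N+:5]=[N-:4])[CH:7]=[CH2:1]`. As drawn, from left to right, this step is a [3,3]-sigmatropic shift of an allylic azide (Winstein rearrangement).

What is the reactant? It is a trifluoromethyl ketone that also carries an allylic azide. Take the atoms one at a time. C2 carries one hydrogen and is bonded to the carbonyl carbon, and that carbonyl carbon carries the trifluoromethyl group. C2 and C7 share a double bond. C7 carries one hydrogen, and its carbon neighbours are C2 and C1. C1 is a methylene carbon, and its remaining bond goes to N4, the inner nitrogen of the azide. The azide runs N4, N5, N6, with a positive formal charge on N5 and a negative one on N6. Count along the chain from N6 and you pass N5, N4, C1 and C7 and reach C2: six atoms, with the two ends, N6 and C2, unbonded in the reactant.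

Which bonds change? N6-C2 forms, and N4-C1 breaks. C1-C7 rises to a double bond, and C7-C2 drops to a single bond. What of the nitrogens? They stay linked in the same sequence, and both structures draw each nitrogen-nitrogen bond as double. The negative formal charge now stands on N4, the terminal nitrogen of the product.

What is new in the product? C2 now bears four different groups: the azide through N6, a hydrogen, the carbonyl carbon and a vinyl group, and the product is drawn with one configuration there. C7 and C1 make up that vinyl group, with C1 as its methylene end.

On geometries from B3LYP-D3(BJ)/def2-SVP throughout: electronic energies in the gas phase, with barriers from the reactant at its lowest located minimum. Between B3LYP/def2-SVP and B3LYP-D3(BJ)/def2-SVP this step's barrier moves by -3.1 kcal/mol: from 32.1 kcal/mol to 29.0 kcal/mol. The class's own record, 46 steps computed alike: a median move of -2.7 kcal/mol, eight of ten from -2.9 kcal/mol to -2.3 kcal/mol: this step lies under the lower end of that span. A next step of this class computed alike: its barrier at B3LYP/def2-SVP plus the class's median, give or take 0.4 kcal/mol, is what to expect at B3LYP-D3(BJ)/def2-SVP: it held in eight of ten or more of these steps. For this step too the sum came within the allowance: 29.4 kcal/mol, 0.4 kcal/mol from its barrier at B3LYP-D3(BJ)/def2-SVP; the allowance is the longer of the span's two sides, so a step beyond the span's nearer end can still lie within the allowance; taken as it is, the barrier at B3LYP/def2-SVP misses that at B3LYP-D3(BJ)/def2-SVP by 3.1 kcal/mol; this step is one of the 46 steps counted.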